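Read as drawn, `C[N-:8][N+:2]#[C:4]C(F)(F)F.CN(C)C(=O)[C:9]#[N:1]>>CN(C)C(=O)[c:9]1[n:8](C)[n:2][c:4](C(F)(F)F)[n:1]1` places a methyl group on N8, a trifluoromethyl group on C4 and a dimethylamide carbonyl group on C9, the three substituted atoms among the four that take up new bonds.

The step drawn here, read from left to right, is a 1,3-dipolar cycloaddition of a nitrile imine to a cyano group.

The nitrile imine `C[N-:8][N+:2]#[C:4]C(F)(F)F` has a reacting chain of three atoms, N8, N2 and C4. N8 bears the formal negative charge, N2 bears the formal positive charge, and C4-N2 is drawn as a triple bond. The second reactant, `CN(C)C(=O)[C:9]#[N:1]`, is an amide whose carbonyl carbon carries a cyano group: C9 is the carbon of that group, N1 is its terminal nitrogen and has no substituent, and N1-C9 is drawn as a triple bond. The product, `CN(C)C(=O)[c:9]1[n:1][c:4](C(F)(F)F)[n:2][n:8]1C`, is a single molecule that contains a five-membered ring of C9, N8, N2, C4 and N1.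

Two bonds are new on the product side: C4-N1 forms at one end of the chain and N8-C9 forms at the other. Each of them joins a carbon to a nitrogen. No pair of atoms bonded in a reactant is parted in the product, so no bond is gone from the drawing altogether. C4-N2 and N1-C9 both stand in the ring, and the product is drawn with no triple bond and no formal charge. The ring places N1 between C4 and C9, so the trifluoromethyl group and the dimethylamide carbonyl group stand on the two ring carbons that flank N1. The methyl-bearing N8 is the ring neighbour of the carbon that carries the carbonyl group.

Each reaction energy is the difference between the separate, relaxed molecules of the two sides: what the product side has, less what the reactant side has; the geometries, the harmonic frequencies and the energies all come from one level, B3LYP-D3(BJ)/def2-SVP in the gas phase; the class is one in which two molecules become one. This step has an electronic reaction energy of -92.2 kcal/mol; with zero-point energy it stands at -86.8 kcal/mol: a correction of +5.4 kcal/mol. Zero-point energy is what vibrations hold even at absolute zero; two molecules end as one, so free motion has turned into further vibrations, and the product side holds more zero-point energy. Taking every class together, over 22,029 computed steps in which two molecules become one, none larger than 28 non-hydrogen atoms, the correction has a median of +4.5 kcal/mol, and four in five lie between +3.4 kcal/mol and +5.6 kcal/mol; for a similar step of a class not counted here: add 4.5 kcal/mol to its electronic reaction energy; margin 1.1 kcal/mol. That margin comes from the classes counted, most of them cycloadditions, and holds less often outside them. Set apart as this class, 63 counted steps show a median correction of +5.4 kcal/mol, with +5.0 kcal/mol to +6.5 kcal/mol for four in five; this step lies inside that range. To estimate the reaction energy with zero-point energy of a further step of this class, add 5.4 kcal/mol to its electronic reaction energy and allow 1.1 kcal/mol, as far as that range reaches from the median; a margin here is on the correction alone, not on the reaction energy's own accuracy. Here the rule by the count of molecules yields -87.7 kcal/mol and the calculation -86.8 kcal/mol: a gap of 0.9 kcal/mol, inside that rule's margin of 1.1 kcal/mol. With the class's median, -92.2 kcal/mol plus 5.4 kcal/mol, the estimate for this step, -86.8 kcal/mol, meets the computed value to the tenth; the nearer estimate is the class's.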